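Let us start with what is drawn on the board, `COC/[CH:6]=[CH:8]/[CH2:3][O:1][CH:7]=[CH2:5]`. O1 sits between two carbon pieces. On one side it carries the vinyl group, C7 and its terminal methylene C5. On the other side it is bonded to the allylic methylene C3, which leads on to the alkene carbons C8 and C6. C6 bears a methoxymethyl group, and that ether oxygen stands one carbon away from the reacting atoms. In the product, `COC[C@@H:6]([CH2:5][CH:7]=[O:1])[CH:8]=[CH2:3]`, C6 has become a stereocentre with three carbon neighbours.

What has to happen can be read from the two drawings. C5-C6 forms. O1-C3 breaks. C7-O1 rises to a double bond, which gives the aldehyde, and C3-C8 rises to a double bond, which gives the new vinyl group. C5-C7 drops to a single bond, and C8-C6 drops to a single bond. The six reacting atoms make up the ring of the transition state, and its shape is a chair.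

Before any number, we note what a forecaster who saw the structures alone expected. The forecaster reasoned that the methoxymethyl group on C6 would neither feed nor drain the forming bond to any extent, so the barrier should stay close to that of an unsubstituted allyl vinyl ether. The forecaster thought that the carbon-oxygen bond would stretch ahead of the closing of the carbon-carbon bond, and it reasoned that the substituent at the site of bond formation should hold that closing back further. The forecaster argued that the gain of a carbonyl group should make the step exothermic, so the transition state was expected to be early. The forecaster pictured no intermediate on the way, so the bonds were expected to change in one stage.

Now we walk the path from the reactant end. Two conventions come before the walk: energies are given in electronic energy at B3LYP-D3(BJ)/def2-SVP in the gas phase, unless something else is named, and a barrier is counted from the minimum at the reactant end of the path, and by bond order is meant the Wiberg bond order in the IAO basis.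

We look at the two ends of the ring, where C5 faces C6 and where O1 is tied to C3. 1% into the stretch of the path in which the bonds change, the electronic energy at B3LYP-D3(BJ)/def2-SVP in the gas phase stands at 12.4 kcal/mol above the minimum at the reactant end of the path; C5-C6 is 2.71 Å long (bond order 0.04), O1-C3 is 1.47 Å long (0.88).

The next thing to ask about is the top of the profile. At the saddle point we find a barrier in electronic energy above the minimum at the reactant end of the path at B3LYP-D3(BJ)/def2-SVP in the gas phase that comes to 26.3 kcal/mol. A single-point energy on the same geometry yields a barrier in electronic energy above the minimum at the reactant end of the path at ωB97M-V/def2-TZVP//B3LYP-D3(BJ)/def2-SVP in the gas phase that comes to 31.7 kcal/mol. On the height of the climb, the blind forecast of 27.0 kcal/mol for the barrier in electronic energy above the minimum at the reactant end of the path at B3LYP-D3(BJ)/def2-SVP in the gas phase lies 0.7 kcal/mol over the calculated value and counts as a hit.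

Where along the bond changes does that top stand? The transition state comes at 42% of the stretch of the path in which the bonds change. The blind forecast that the transition state would be early does not hold: judged by how far the bond changes have come, the transition state is central.

Past the top we keep our eyes on the same two contacts of the ring. 74% into the stretch of the path in which the bonds change, the electronic energy at B3LYP-D3(BJ)/def2-SVP in the gas phase stands at 14.0 kcal/mol above the minimum at the reactant end of the path; C5-C6 is 1.96 Å long (bond order 0.72), O1-C3 is 2.25 Å long (0.11).

What about the sequence of the two sigma bonds? O1-C3 reaches half of its change at 40% of the stretch of the path in which the bonds change, and C5-C6 reaches half of its change at 56% of that stretch. For the saddle point itself, O1-C3 is further along than C5-C6 at the transition state. The blind forecast that O1-C3 would change before C5-C6 along the path has the numbers leaning in its favour: they put O1-C3 ahead, though not by enough on every measure for a firm call.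

That leaves the form of the path as a whole: the forecast that the path would run in one stage holds: along the path the bonds change in one stage.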